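Which bonds have to be made and broken in `C=[C:1]=[C:2]([C-:5]=[NH2+:6])[C:9](C)=O>>C=[C:1]=[C:2]=[C:5]([C:9](C)=O)[NH2:6]`? C9-C5 has to be made and C9-C2 has to be broken. A class here gathers steps in which the same bonds change; in this step a carbon-carbon bond forms, a carbon-carbon bond breaks, a carbon-carbon single bond becomes a double bond and a carbon-nitrogen double bond becomes a single bond; its fellow members are steps that start from one molecule, from a public data set, recomputed here. Of a structure only the changing bonds, and which of them have an atom in common, decide on membership; 9 non-hydrogen atoms is the largest member's size.

What do you have in front of you at the start? The reactant opens with a methylene end, double-bonded to C1, and C1 is double-bonded to C2. C2 carries two substituents: an acetyl group, attached through its carbonyl carbon C9, and the atom C5. What does C5 bear? It has no hydrogen, it has a formal negative charge, and it is double-bonded to N6. And N6? It bears two hydrogens and a formal positive charge. C9 bears a methyl group and the carbonyl oxygen.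

Now follow the drawn changes at these atoms. C5-N6 drops to a single bond, and C5-C2 rises to a double bond. What is new in the product? You now have a neutral molecule with a chain of four carbons joined by three double bonds, running from the methylene end to C5. C5 now bears the acetyl group and an amino group, and C2 bears no substituent at all. What shape do the reacting atoms take between these two structures? At the saddle point three of the five labelled atoms form a ring, and the other two lie outside it.

The two barriers are taken from the minimum at the reactant end of the path; one level serves throughout, B3LYP-D3(BJ)/def2-SVP, for geometries and harmonic frequencies too; free energies are for an ideal gas at 1 atm, 298.15 K; in this class one molecule passes through the saddle point. The Gibbs free energy of activation is the electronic barrier plus the changes in zero-point energy and thermal enthalpy, plus the entropy term, which is minus the temperature times the change in entropy. In electronic energy the barrier is 31.8 kcal/mol, in free energy 30.5 kcal/mol: this step's correction comes to -1.3 kcal/mol. The class is counted over 114 steps: their median correction is -1.3 kcal/mol, and four in five of them fall between -2.2 kcal/mol and -0.5 kcal/mol; the step told here lies inside that range. With only the electronic barrier of a further step in hand: take off 1.3 kcal/mol, keep 0.9 kcal/mol as margin; at least four of five counted steps lay inside. Applied here the rule yields 30.5 kcal/mol, the calculation 30.5 kcal/mol; that leaves 0.0 kcal/mol, which is inside the margin.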